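How high is the barrier of the step `COC(=O)[CH:8]=[N+:7]=[N-:4].C[C:9]#[C:1]c1ccoc1>>COC(=O)[C@H:8]1[N:7]=[N:4][C:9](C)=[C:1]1c1ccoc1`, and what does its transition state look like?

The forecaster reasoned that the ester group on C8 would leave the diazo unit electron-poor. The step drawn here, read from left to right, is a 1,3-dipolar cycloaddition of a diazo compound to an alkyne. Partner A is `COC(=O)[CH:8]=[N+:7]=[N-:4]`, which bears N4, N7 and C8, and partner B is `C[C:9]#[C:1]c1ccoc1`, which bears C1 and C9.

In partner A, C8 carries one hydrogen and the ester group and is double-bonded to N7, and N7 is double-bonded to the terminal N4, with a formal positive charge on N7 and a formal negative charge on N4. In partner B, C1 carries the furan ring, C9 carries the methyl group, and a triple bond joins them. The product holds a new ring of five atoms. That ring runs from C8 through N7, N4, C9 and C1 back to C8. C8 keeps its hydrogen and its ester group and becomes a tetrahedral carbon. C8-C1 and N4-C9 are the two new bonds, C8-N7 drops to a single bond, and C1-C9 is drawn as a double bond on the right-hand side. The furan ring stays on C1 and the methyl group stays on C9. The formal charges of partner A are gone from the drawn product.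

The forecaster reasoned that partner A would react mainly through its lowest unoccupied orbital with the occupied pi system of partner B. It reasoned that the dominant orbital interaction would lie in the carbon-carbon bond, with the dipole carbon as the softer end. It expected C8-C1 to be the shorter of the two new contacts at the transition state and N4-C9 the longer. The forecaster argued that partner B should distort only late on the path. It expected partner A to need only mild bending. The forecaster concluded that the transition state should be early, with both new bonds still long. The forecaster reasoned from the ester on partner A and the aryl group on partner B to a figure for the barrier. It expected dispersion between the furyl ring and the ester to ease that barrier slightly.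

In the optimised structure the reacting atoms form a ring of five atoms, and the shape is s-cis: the oxygen of the non-reacting carbonyl group on C8 lies on the same side of its bond to C8 as the double bond C8-N7. The path has a single stage. The saddle point holds C8-C1 at 2.28 Å at the transition state, and the forecast of 2.20 Å for C8-C1 proved 0.08 Å too short, which counts as a hit. On the nitrogen side the calculation has N4-C9 at 2.17 Å. The forecast of 2.55 Å for N4-C9 proved 0.38 Å too long. For comparison, the path closes with C8-C1 at 1.50 Å at the product end of the path and N4-C9 at 1.43 Å.

By bond order is meant the Wiberg bond order in the IAO basis, by charge the IAO charge, at B3LYP-D3(BJ)/def2-SVP. The bond order of C8-C1 at the transition state, 0.29, and that of N4-C9, 0.32, are about the same. Among the bonds already present, the saddle point has a bond order of 1.26 for C8-N7 at the transition state, a bond order of 2.40 for C1-C9 and a bond order of 2.29 for N7-N4. C8-C1 has made 29% of its change in bond order, and N4-C9 has made 29% of its change in bond order. The two forming bonds have made 29% of their change in bond order on average, with a synchronicity of 0.99 at the transition state. The blind forecast that the transition state would be early holds: the saddle point is early.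

The energies come next. Here the level is ωB97M-V/def2-TZVP//B3LYP-D3(BJ)/def2-SVP in the gas phase, energies are told in electronic energy and a barrier is measured from the separated molecules, save where something else is named. Between the two ends of the path the calculation places a reaction energy that comes to -48.6 kcal/mol between the separate, relaxed molecules of the two sides, in electronic energy at ωB97M-V/def2-TZVP//B3LYP-D3(BJ)/def2-SVP in the gas phase. Distortion of the partners comes at a price, and the electronic distortion energy of partner A at B3LYP-D3(BJ)/def2-SVP in the gas phase, 22.4 kcal/mol, is larger than that of partner B, 13.2 kcal/mol. The opposing term is an electronic interaction energy of -17.9 kcal/mol between the two distorted partners at the transition state at B3LYP-D3(BJ)/def2-SVP in the gas phase. The 22.4 kcal/mol of electronic energy to distort partner A, the 13.2 kcal/mol of electronic energy to distort partner B and the electronic interaction energy of -17.9 kcal/mol between them add up to the barrier of 17.7 kcal/mol in electronic energy above the separated molecules at B3LYP-D3(BJ)/def2-SVP in the gas phase. For the step as asked, the calculation arrives at a barrier that comes to 22.3 kcal/mol above the separated molecules, in electronic energy at ωB97M-V/def2-TZVP//B3LYP-D3(BJ)/def2-SVP in the gas phase. The blind forecast of 16.5 kcal/mol for the barrier in electronic energy above the separated molecules at ωB97M-V/def2-TZVP//B3LYP-D3(BJ)/def2-SVP in the gas phase proved 5.8 kcal/mol too low.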